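`CC[C:5]1=[CH:3][S:7][C:8](C)(C)[CH:4]=[CH:9]1`

What happens to the barrier of a sulfur ring opening when the ethyl group on C5 is exchanged for a 4-cyanophenyl group?

Both reactants are six-membered rings with one sulfur atom. In `CC[C:5]1=[CH:3][S:7][C:8](C)(C)[CH:4]=[CH:9]1`, S7 is bonded to C3 and to C8. C8 carries two methyl groups and C3 carries one hydrogen. C5 is doubly bonded to C3 and carries the ethyl group. In `C[C:8]1(C)[CH:4]=[CH:9][C:5](c2ccc(C#N)cc2)=[CH:3][S:7]1` the same position carries a 4-cyanophenyl group. The changed group stands next to C3 and on neither atom of S7-C8.

The ethyl member reacts as drawn in `CC[C:5]1=[CH:3][S:7][C:8](C)(C)[CH:4]=[CH:9]1>>CC/[C:5]([CH:3]=[S:7])=[CH:9]/[CH:4]=[C:8](C)C`. S7-C8 breaks. S7-C3, C8-C4 and C9-C5 each rise to a double bond, and C4-C9 and C5-C3 each drop to a single bond. The same change opens the other ring to `CC(C)=C/C=C(\C=S)c1ccc(C#N)cc1`.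

The forecaster reasoned that electron density gathering on S7 could pass through C3 onto C5. It reasoned that a group on C5 able to accept this density would stabilize the transition state. The forecaster expected an aryl ring to do this by conjugation, and it thought the cyano group would make that ring a better acceptor still. An ethyl group was thought to offer only weak donation. The forecaster also expected the aryl group to spend part of its benefit in the reactant, through conjugation with the ring diene. It expected the 4-cyanophenyl member to open with the lower barrier and also guessed the size of the gap.

Unless something else is named, an energy here is an electronic energy at ωB97M-V/def2-TZVP on geometries from B3LYP-D3(BJ)/def2-SVP in the gas phase, and a barrier is counted from the reactant at its lowest located minimum. The blind forecast that the 4-cyanophenyl member would have the lower barrier holds: the barrier in electronic energy above the reactant at its lowest located minimum at ωB97M-V/def2-TZVP//B3LYP-D3(BJ)/def2-SVP in the gas phase for the ethyl member, 32.9 kcal/mol, is higher than that for the 4-cyanophenyl member, 31.8 kcal/mol. As to the size of the gap, the blind forecast of 2.0 kcal/mol for the gap by which the 4-cyanophenyl member would lie below the other, both barriers taken in electronic energy above the reactant at its lowest located minimum at ωB97M-V/def2-TZVP//B3LYP-D3(BJ)/def2-SVP in the gas phase, came out 0.9 kcal/mol too large, which counts as a hit. The barrier in electronic energy above the reactant at its lowest located minimum at ωB97M-V/def2-TZVP//B3LYP-D3(BJ)/def2-SVP in the gas phase of the 4-cyanophenyl member lies 1.1 kcal/mol below that of the ethyl member.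

The transition states come next. The bond to ask about in each is S7-C8, with its two end atoms. Bond orders are Wiberg bond orders in the IAO basis and charges are IAO charges, at B3LYP-D3(BJ)/def2-SVP. The two members are about the same in the share of its change in bond order that S7-C8 has made, the charge on S7 and the charge on C8, all at the transition state. The transition state is late in both members.

The step ends at the two open chains, `CC/C(C=S)=C/C=C(C)C` and `CC(C)=C/C=C(\C=S)c1ccc(C#N)cc1`. The reaction energy in electronic energy between the separate, relaxed molecules of the two sides at ωB97M-V/def2-TZVP//B3LYP-D3(BJ)/def2-SVP in the gas phase for the ethyl member, 17.5 kcal/mol, is lower than that for the 4-cyanophenyl member, 19.5 kcal/mol. For comparison, the barrier in electronic energy above the reactant at its lowest located minimum at B3LYP-D3(BJ)/def2-SVP in the gas phase for the ethyl member, 24.5 kcal/mol, and that for the 4-cyanophenyl member, 23.9 kcal/mol, are about the same.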